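`COc1cccc([C:4](=[CH2:6])[CH2:7][S@@:5](C)=[O:2])c1`

The ring to keep in view is the one the reacting atoms form at the saddle point, five atoms, C4, C6, O2, S5 and C7, and the step it belongs to is `COc1cccc([C:4](=[CH2:6])[CH2:7][S@@:5](C)=[O:2])c1>>COc1cccc([C:4]([CH2:6][O:2][S:5]C)=[CH2:7])c1`. Reading the left side: C4 carries the aryl ring with its methoxy group, is double-bonded to the methylene carbon C6 and single-bonded to the methylene carbon C7. C7 carries S5, and S5 carries a methyl group and O2. On the right side O2 is bonded to C6, S5 is bonded to O2 and keeps its methyl group, and C7 is now the terminal methylene of the double bond at C4. C6-O2 forms and C7-S5 breaks. As drawn, C4-C7 rises to a double bond, C6-C4 drops to a single bond and S5-O2 drops to a single bond. As drawn, from left to right, this step is a [2,3]-sigmatropic rearrangement of an allylic sulfoxide or selenoxide (the Mislow-Evans type).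

The saddle point and the minima on both sides were optimised at B3LYP-D3(BJ)/def2-SVP, the geometry's own level here; every other level in these notes is a single point on those structures. What I want from them: how high is the barrier at each level, how far does each single point stand from the geometry's own level, and which sign does the reaction energy carry at each? The setting, unless another is named: electronic energy, B3LYP-D3(BJ)/def2-SVP, the gas phase, with a barrier measured from the reactant at its lowest located minimum.

Starting from the left-hand structure, the climb to the saddle point comes out as a barrier of 15.0 kcal/mol in electronic energy above the reactant at its lowest located minimum at B3LYP-D3(BJ)/def2-SVP in the gas phase. The single points start with a barrier of 14.6 kcal/mol in electronic energy above the reactant at its lowest located minimum at B3LYP/def2-SVP//B3LYP-D3(BJ)/def2-SVP in the gas phase. Another functional and another basis set bring a barrier of 22.2 kcal/mol in electronic energy above the reactant at its lowest located minimum at M06-2X/6-311+G(d,p)//B3LYP-D3(BJ)/def2-SVP in the gas phase. The last of the single points carries a barrier of 24.6 kcal/mol in electronic energy above the reactant at its lowest located minimum at PBE0-D3(BJ)/def2-TZVP//B3LYP-D3(BJ)/def2-SVP in the gas phase.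

Now the other end of the path, the right-hand structure against the left-hand one, in the same order. The geometry's own level has a reaction energy that comes to -8.5 kcal/mol in electronic energy between the reactant and the product, each at its lowest located minimum at B3LYP-D3(BJ)/def2-SVP in the gas phase. The first single point has a reaction energy that comes to -10.6 kcal/mol in electronic energy between the reactant and the product, each at its lowest located minimum at B3LYP/def2-SVP//B3LYP-D3(BJ)/def2-SVP in the gas phase. The second brings a reaction energy that comes to -7.5 kcal/mol in electronic energy between the reactant and the product, each at its lowest located minimum at M06-2X/6-311+G(d,p)//B3LYP-D3(BJ)/def2-SVP in the gas phase. The third carries a reaction energy that comes to 5.6 kcal/mol in electronic energy between the reactant and the product, each at its lowest located minimum at PBE0-D3(BJ)/def2-TZVP//B3LYP-D3(BJ)/def2-SVP in the gas phase.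

Back to the barrier, for the shifts against the geometry's own level, again in the same order. The dispersion term comes up at the start. At B3LYP-D3(BJ)/def2-SVP, in electronic energy, the D3(BJ) dispersion term moves the barrier, counted from the reactant at its lowest located minimum, by 0.4 kcal/mol: the two values count as about the same. Two shifts remain, one for each of the other single points. Set against B3LYP-D3(BJ)/def2-SVP, M06-2X/6-311+G(d,p)//B3LYP-D3(BJ)/def2-SVP raises the barrier, counted from the reactant at its lowest located minimum, by 7.2 kcal/mol; both barriers are in electronic energy in the gas phase. Set against B3LYP-D3(BJ)/def2-SVP, PBE0-D3(BJ)/def2-TZVP//B3LYP-D3(BJ)/def2-SVP raises the barrier, counted from the reactant at its lowest located minimum, by 9.6 kcal/mol; both barriers are in electronic energy in the gas phase. Outside that comparison, ωB97M-V/def2-TZVP, which benchmarks usually find more accurate, gives this step a barrier of 27.1 kcal/mol and a reaction energy of +2.2 kcal/mol on the same geometries. In electronic energy the step is therefore uphill, not downhill. In solution an allylic sulfoxide is as a rule more stable than its sulfenate, so that rearrangement usually runs slightly uphill.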